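Notes on one cycloaddition step, written for later me. Somebody working blind had the drawing, the list of bonds that change, the level and the medium, and no computed number of any kind. No energy, no length, no charge. The drawing is `COC(=O)[CH:1]=[N+:2]=[N-:5].COC(=O)C[C:6](C)=[CH2:3]>>COC(=O)C[C@@:6]1(C)[N:5]=[N:2][C@H:1](C(=O)OC)[CH2:3]1`.

The step drawn here, read from left to right, is a 1,3-dipolar cycloaddition of a diazo compound to an alkene. Partner A is `COC(=O)[CH:1]=[N+:2]=[N-:5]`, which bears C1, N2 and N5, and partner B is `[CH2:3]=[C:6](C)CC(=O)OC`, which bears C3 and C6.

Reading the drawing atom by atom: C1 carries the ester group and one hydrogen, and it is the carbon end of the diazo unit. N5 is the terminal nitrogen. C3 is the methylene end of the alkene. C6 is the other alkene carbon, and it carries a methyl group plus a methylene that leads to the second ester group. Two bonds form, C1-C3 and N5-C6, and they close a five-membered ring through C1, N2, N5, C6 and C3. C1-N2 drops to a single bond and C3-C6 drops to a single bond. C6 ends up as a quaternary centre in the ring.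

Now the blind reasoning, from those structures alone. The forecaster reasoned that the ester group on C1 would make the dipole a sluggish nucleophile. It expected the alkene to offer no activating acceptor to help. The forecaster expected the quaternary centre at C6 to add a further penalty, and it expected both costs to show in the barrier. For the geometry, the forecaster judged that N5 would be the poorer end of the dipole. It thought the fully substituted C6 would be the harder carbon to reach, so it expected C1-C3 to be the shorter forming bond and N5-C6 to stay the longer one. The forecaster concluded that both distances would stay far from single-bond values. It also expected both fragments to remain close to their own geometries, so the saddle point should sit early.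

Over to the calculation, which locates a saddle point with a single imaginary frequency of 485i cm-1. The carbon-carbon contact in the optimised structure comes with C1-C3 at 2.20 Å at the transition state. The forecast of 2.22 Å for C1-C3 came out 0.02 Å too long, which counts as a hit. The nitrogen-carbon contact comes with N5-C6 at 2.22 Å. The forecast of 2.60 Å for N5-C6 came out 0.38 Å too long. As a yardstick, the finished ring has C1-C3 at 1.54 Å at the product end of the path and N5-C6 at 1.50 Å.

Next question: how far have the bonds come? Charges are IAO charges and bond orders are Wiberg bond orders in the IAO basis, at B3LYP-D3(BJ)/def2-SVP. The forming pair shows a bond order of 0.36 for C1-C3 at the transition state and a bond order of 0.31 for N5-C6. The bonds of the old framework show a bond order of 1.23 for C1-N2, a bond order of 1.53 for C3-C6 and a bond order of 2.28 for N2-N5. As progress, C1-C3 stands at 37% of its change in bond order, and N5-C6 stands at 32% of its change in bond order. The two forming bonds have made 35% of their change in bond order on average, with a synchronicity of 0.93 at the transition state. The blind forecast that the transition state would be early holds: the saddle point is early. Along the path the bonds change in one stage. Of the stretching of the two forming bonds in the imaginary mode, C1-C3 makes up 60%.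

A look at the frontier orbitals of the two partners: the gap from the HOMO of partner A to the LUMO of partner B at B3LYP-D3(BJ)/def2-SVP, 7.0 eV, is larger than the gap from the HOMO of partner B to the LUMO of partner A at B3LYP-D3(BJ)/def2-SVP, 4.9 eV. On charge transfer, partner A has given up 0.03 e of charge at the transition state, and partner B has taken up 0.03 e of charge at the transition state.

Now the energies. The setting, unless another is named: electronic energy, ωB97X-D/def2-TZVP//B3LYP-D3(BJ)/def2-SVP, the gas phase, with a barrier measured from the separated molecules. Start with the two ends of the path, where the computed value is a reaction energy of -32.1 kcal/mol between the separate, relaxed molecules of the two sides, in electronic energy at ωB97X-D/def2-TZVP//B3LYP-D3(BJ)/def2-SVP in the gas phase. Then the split of the climb into distortion and interaction. The 23.1 kcal/mol of electronic energy to distort partner A, the 10.8 kcal/mol of electronic energy to distort partner B and the electronic interaction energy of -20.8 kcal/mol between them add up to the barrier of 13.1 kcal/mol in electronic energy above the separated molecules at B3LYP-D3(BJ)/def2-SVP in the gas phase. For the climb itself the calculation gives a barrier of 20.7 kcal/mol above the separated molecules, in electronic energy at ωB97X-D/def2-TZVP//B3LYP-D3(BJ)/def2-SVP in the gas phase. The blind forecast of 22.0 kcal/mol for the barrier in electronic energy above the separated molecules at ωB97X-D/def2-TZVP//B3LYP-D3(BJ)/def2-SVP in the gas phase came out 1.3 kcal/mol too high, which counts as a hit.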